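`Cc1nc(N/N=C/c2c[nH]c3ccccc23)sc1[C:6](C)=[O:3].[RuH:4]<-1<-2<-3<-4<-5<-6([N](S(=O)(C)=O)CC[NH2:1]6)<-[c]6(C)[cH]5[c]1(C)[cH]4[c]2([cH]36)C`

A: Next to Ru4 sit the hydride H4, the amine nitrogen N1 carrying its proton H1, a second nitrogen bearing a sulfonyl group, and a six-membered carbon ring held side-on.

B: Here is the whole step, from the thiazole ketone and the ruthenium hydride to the alcohol and the ruthenium amide: `Cc1nc(N/N=C/c2c[nH]c3ccccc23)sc1[C:6](C)=[O:3].[RuH:4]<-1<-2<-3<-4<-5<-6([N](S(=O)(C)=O)CC[NH2:1]6)<-[c]6(C)[cH]5[c]1(C)[cH]4[c]2([cH]36)C>>Cc1nc(N/N=C/c2c[nH]c3ccccc23)sc1[C@@H:6](C)[OH:3].[Ru:4]<-1<-2<-3<-4<-56(<-[cH]7[c]1(C)[cH]5[c]4([cH]2[c]37C)C)[N](S(=O)(C)=O)CC[NH:1]6`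

A: The ligands on Ru4 at the start include mesitylene and a mesylated ethylenediamine. The two nitrogens and a two-carbon bridge close a five-membered ring with Ru4.

B: A neural network potential named OrbMol v2 gave the energies and coordinates.

A: And the other partner?

B: A five-membered thiazole ring with a methyl group on one carbon, an acetyl group on the next, and a hydrazone chain ending in an indole. In the acetyl group C6 carries O3 and the methyl group.

A: As drawn, the step is a transfer of two hydrogens, one from ruthenium and one from nitrogen, to a carbonyl group.

B: As the drawing has it, C6-H4 and O3-H1 form while Ru4-H4 and N1-H1 break. In the end drawing C6 bears O3, the former H4, a methyl group and the thiazole ring, while Ru4 keeps its carbon ring and both nitrogens.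

A: Do the partners stay together or drift apart?

B: The two drawn molecules make up a single complex at the start and at the end. No bond lengths are given for the start and the end, as too few were checked.

A: Do the hydrogens travel in one stretch, or does the hydride leave first?

B: At the saddle point the hydride lies nearer to carbon than to the metal but still bridges both, and the proton is on the move. At the transition state C6-H4 is 1.20 Å, and Ru4-H4 reads 1.93 Å at the saddle. At the saddle point N1-H1 measures 1.16 Å, and O3-H1 stands at 1.35 Å at the saddle point.

A: How do the atoms line up there, and what of the carbonyl group and the metal?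

B: The angle Ru4-H4-C6 is 155° at the saddle point, and at the transition state the angle N1-H1-O3 comes to 168°. O3-C6 is 1.33 Å in the transition state, and Ru4-N1 is 2.09 Å in the transition state.

A: Does anything sit between that saddle point and the end?

B: The path runs through to the alcohol, and it is less sure that no ion pair, with the hydride alone moved, lies on the way behind a saddle point of its own.

A: What does the step cost?

B: OrbMol v2 aims to copy ωB97M-V/def2-TZVPD; a small network taught at this level on similar steps corrected the electronic energies.

A: The electronic energies hold no zero-point energy, while a hydrogen moves in this step.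

B: Gas-phase electronic energy is meant, counted from the starting minimum.

A: This step carries a barrier of 18.2 kcal/mol.

B: A single conformer and arrangement of the partners was followed, and a lower one may exist.

A: Is the alcohol complex uphill of the start?

B: The second minimum sits 4.1 kcal/mol above the first, and the alcohol complex faces 14.1 kcal/mol for the reverse step.

A: The earlier and later steps of the cycle were not calculated.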